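The forecaster saw the structures, the bonds that change, the level and the medium. It saw no number of the calculation. I start where it started, with the drawing.

The reaction as drawn is `COC(=O)[N-:3][N+:5](C)=[CH2:1].CO[C:9](C)=[CH2:6]>>COC(=O)[N:3]1[N:5](C)[CH2:1][C@:9](C)(OC)[CH2:6]1`.

The step drawn here, read from left to right, is a 1,3-dipolar cycloaddition of an azomethine imine to an alkene.

Partner A is `[CH2:1]=[N+:5](C)[N-:3]C(=O)OC`, which bears C1, N3 and N5, and partner B is `[CH2:6]=[C:9](C)OC`, which bears C6 and C9. I read the atoms one by one. In partner A, C1 is a methylene end joined to N5. N5 carries a methyl group and the formal positive charge. N3 carries the formal negative charge and a methoxycarbonyl group. In partner B, C9 carries a methyl group and a methoxy group. C6 is the terminal methylene. C1-C9 forms. N3-C6 forms. C1-N5 drops to a single bond, and C9-C6 drops to a single bond. The product is a five-membered ring with its two nitrogens side by side.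

Now I follow the reasoning made from that drawing alone. The forecaster reasoned that the acyl group on N3 would draw electron density away from that nitrogen. The forecaster inferred that C1 would be the electrophilic end of the dipole, and that N3 would keep some nucleophilicity. The forecaster expected the methoxy group to push electron density onto C6 and to leave C9 as the carbon that would carry positive charge. To the forecaster the pairing of C1 with C9 was a mismatch of the two polarizations. The forecaster expected the methyl and methoxy groups on C9 to hold C1 farther away. That should make C1-C9 the longer forming bond, and C6 should come closer to N3. The forecaster judged the dipole reactive and the alkene an acceptable partner. The forecaster expected the groups on C9 and the mismatch to push the barrier up. The forecaster judged that the transition state would be central.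

Now the calculation. I begin with the shape of the path. How many stages does it have? The path has a single stage. The saddle point carries a single imaginary frequency of 406i cm-1. I look at what moves in that mode. C1-C9 makes up 68% of the stretching of the two forming bonds in the imaginary mode, and N3-C6 makes up 32% of the stretching of the two forming bonds in the imaginary mode.

I take the carbon-carbon contact. The optimised structure has C1-C9 at 2.20 Å at the transition state. The forecast of 2.35 Å for C1-C9 came out 0.15 Å too long, which counts as a hit.

Then the contact at nitrogen. The same structure shows N3-C6 at 2.19 Å. The forecast of 2.15 Å for N3-C6 came out 0.04 Å too short, which counts as a hit.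

I need a scale for those distances, so I go to the closed ring. The ring has C1-C9 at 1.54 Å at the product end of the path and N3-C6 at 1.46 Å.

Distances alone leave me short, so I turn to electrons. Charges are IAO charges and bond orders are Wiberg bond orders in the IAO basis, at B3LYP-D3(BJ)/def2-SVP. The saddle point has C1-C9 with a bond order of 0.37 at the transition state and N3-C6 with a bond order of 0.33. The two bonds drawn double in the partners stand as C1-N5 with a bond order of 1.35 and C9-C6 with a bond order of 1.45. How far have the new bonds come? C1-C9 stands at 38% of its change in bond order, and N3-C6 stands at 33% of its change in bond order. On average the two forming bonds stand at 36% of their change in bond order. The step has a synchronicity of 0.93 at the transition state. Where on the path does this saddle point sit? The blind forecast that the transition state would be central does not hold: this is an early transition state.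

I move to the orbitals of the separate partners. Partner A has the HOMO of partner A at -6.0 eV at B3LYP-D3(BJ)/def2-SVP and the LUMO of partner A at -1.6 eV at B3LYP-D3(BJ)/def2-SVP. Partner B has the HOMO of partner B at -6.1 eV at B3LYP-D3(BJ)/def2-SVP and the LUMO of partner B at 1.0 eV at B3LYP-D3(BJ)/def2-SVP. Which pairing stands closest? The gap from the HOMO of partner A to the LUMO of partner B at B3LYP-D3(BJ)/def2-SVP, 7.0 eV, is larger than the gap from the HOMO of partner B to the LUMO of partner A at B3LYP-D3(BJ)/def2-SVP, 4.5 eV. Does charge move between the partners? Partner B has given up 0.04 e of charge at the transition state, and partner A has taken up 0.04 e of charge at the transition state.

Energies are all that remain. Unless something else is named, an energy here is an electronic energy with zero-point energy at ωB97M-V/def2-TZVP on geometries from B3LYP-D3(BJ)/def2-SVP in the gas phase and a barrier is counted from the complex of the two partners. I settle the end of the path first. The step carries a reaction energy of -34.9 kcal/mol at ωB97M-V/def2-TZVP//B3LYP-D3(BJ)/def2-SVP in the gas phase, in electronic energy with zero-point energy, between the minima at the two ends of the path.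

Now the price of reaching the saddle point. I split it into reshaping and contact. The electronic distortion energy of partner B at B3LYP-D3(BJ)/def2-SVP in the gas phase, 10.9 kcal/mol, is smaller than that of partner A, 13.8 kcal/mol. Between the reshaped partners the calculation has an electronic interaction energy of -15.5 kcal/mol between the two distorted partners at the transition state at B3LYP-D3(BJ)/def2-SVP in the gas phase. The 13.8 kcal/mol of electronic energy to distort partner A, the 10.9 kcal/mol of electronic energy to distort partner B and the electronic interaction energy of -15.5 kcal/mol between them add up to the barrier of 9.2 kcal/mol in electronic energy above the separated molecules at B3LYP-D3(BJ)/def2-SVP in the gas phase.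

One height is left to settle. The climb itself comes out as a barrier of 22.4 kcal/mol at ωB97M-V/def2-TZVP//B3LYP-D3(BJ)/def2-SVP in the gas phase, in electronic energy with zero-point energy, above the complex of the two partners. The blind forecast of 14.0 kcal/mol for the barrier in electronic energy with zero-point energy above the complex of the two partners at ωB97M-V/def2-TZVP//B3LYP-D3(BJ)/def2-SVP in the gas phase came out 8.4 kcal/mol too low.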